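In `C[C:7](=[CH2:6])[C:4](F)=[CH2:8].C/[N:1]=[CH:3]/c1ccoc1>>C[C:7]1=[C:4](F)[CH2:8][C@@H:3](c2ccoc2)[N:1](C)[CH2:6]1`, a methyl group sits on C7 and a fluorine on C4, the two inner carbons of the diene, while C6 and C8 are its methylene ends. C6 is bonded to C7, and C8 is bonded to C4. In the imine, N1 carries a methyl group and C3 carries a furan ring. The step drawn here, read from left to right, is a hetero-Diels-Alder reaction of a diene with a heterodienophile. Two bonds form, C8-C3 and C6-N1. C3-N1, C8-C4 and C7-C6 drop to single bonds, and C4-C7 rises to a double bond. The reacting atoms form a ring of six atoms at the endo transition state.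

From these structures the forecaster reasoned that the imine should be a sluggish two-atom partner. It reasoned, mistakenly, that the nitrogen lone pair would raise the imine's empty orbital; in fact that lone pair is orthogonal to the pi system and does not donate into it. The forecaster judged the diene roughly neutral, and it expected a mediocre orbital match. Any help from the furan ring should be small. The forecaster expected ring formation to be strongly exothermic; it reasoned that the imine pi bond and the new fluoroalkene would temper that release.

The setting, unless another is named: electronic energy, ωB97M-V/def2-TZVP//B3LYP-D3(BJ)/def2-SVP, the gas phase, with a barrier measured from the separated molecules. The calculation finds a 25.6 kcal/mol barrier above the separated molecules, in electronic energy at ωB97M-V/def2-TZVP//B3LYP-D3(BJ)/def2-SVP in the gas phase. On the height of the climb, the blind forecast of 27.0 kcal/mol for the barrier in electronic energy above the separated molecules at ωB97M-V/def2-TZVP//B3LYP-D3(BJ)/def2-SVP in the gas phase turned out 1.4 kcal/mol too high, which counts as a hit.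

The same saddle point can be quoted in other kinds of energy. With zero-point energy, the figure becomes a 26.9 kcal/mol barrier above the separated molecules, in electronic energy with zero-point energy at ωB97M-V/def2-TZVP//B3LYP-D3(BJ)/def2-SVP in the gas phase. The enthalpy of activation is the enthalpy difference between the saddle point and the separated molecules, which includes the zero-point and thermal contributions to each. For that quantity, the calculation has a 26.3 kcal/mol barrier above the separated molecules, in enthalpy at ωB97M-V/def2-TZVP//B3LYP-D3(BJ)/def2-SVP in the gas phase. Next comes a 40.5 kcal/mol barrier above the separated molecules, in free energy (harmonic, 1 atm) at ωB97M-V/def2-TZVP//B3LYP-D3(BJ)/def2-SVP in the gas phase. The treatment of the low modes brings a 41.1 kcal/mol barrier above the separated molecules, in free energy (low modes after Grimme, 1 atm) at ωB97M-V/def2-TZVP//B3LYP-D3(BJ)/def2-SVP in the gas phase. The change of standard state yields a 38.6 kcal/mol barrier above the separated molecules, in free energy (harmonic, 1 M) at ωB97M-V/def2-TZVP//B3LYP-D3(BJ)/def2-SVP in the gas phase and a 39.2 kcal/mol barrier above the separated molecules, in free energy (low modes after Grimme, 1 M) at ωB97M-V/def2-TZVP//B3LYP-D3(BJ)/def2-SVP in the gas phase.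

The next question concerns the method applied to the same geometries. The barrier in electronic energy above the separated molecules in the gas phase, always with the saddle point and the minima on both sides as optimised at B3LYP-D3(BJ)/def2-SVP, comes to 18.0 kcal/mol at B3LYP-D3(BJ)/def2-SVP, 23.5 kcal/mol at B3LYP-D3(BJ)/def2-TZVP, 22.4 kcal/mol at M06-2X/6-31G(d), 26.3 kcal/mol at ωB97X-D/def2-TZVP and 25.6 kcal/mol at ωB97M-V/def2-TZVP. Each can also be read as a shift. Within one functional, with B3LYP-D3(BJ)/def2-SVP as the reference, B3LYP-D3(BJ)/def2-TZVP//B3LYP-D3(BJ)/def2-SVP gives a barrier, counted from the separated molecules, that is 5.5 kcal/mol higher, in electronic energy in the gas phase. A second comparison follows: with B3LYP-D3(BJ)/def2-SVP as the reference, M06-2X/6-31G(d)//B3LYP-D3(BJ)/def2-SVP gives a barrier, counted from the separated molecules, that is 4.4 kcal/mol higher, in electronic energy in the gas phase. Finally, with B3LYP-D3(BJ)/def2-SVP as the reference, ωB97X-D/def2-TZVP//B3LYP-D3(BJ)/def2-SVP gives a barrier, counted from the separated molecules, that is 8.3 kcal/mol higher, in electronic energy in the gas phase.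

The step ends with a reaction energy of -29.1 kcal/mol between the minima at the two ends of the path, in electronic energy at ωB97M-V/def2-TZVP//B3LYP-D3(BJ)/def2-SVP in the gas phase. The calculation also has a reaction energy of -26.4 kcal/mol between the minima at the two ends of the path, in electronic energy at B3LYP-D3(BJ)/def2-SVP in the gas phase. It further reaches a reaction energy of -32.3 kcal/mol between the separate, relaxed molecules of the two sides, in electronic energy at ωB97M-V/def2-TZVP//B3LYP-D3(BJ)/def2-SVP in the gas phase. The blind forecast of -30.0 kcal/mol for the reaction energy in electronic energy between the separate, relaxed molecules of the two sides at ωB97M-V/def2-TZVP//B3LYP-D3(BJ)/def2-SVP in the gas phase turned out 2.3 kcal/mol too high.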